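No bond has to be made in `CO[C:4]1=[C:2](OC(F)(F)F)[C@H:5]2CC[C@@H:1]1[C:8]2=[O:3]>>CO[C:4]1=[CH:1]CC[CH:5]=[C:2]1OC(F)(F)F.[C-:8]#[O+:3]`, and two have to be broken: C5-C8 and C1-C8. Both end at C8, the carbonyl carbon, which spans the bridgehead carbons C1 and C5 as a bridge of one atom. The reactant is a bicyclic ketone. Its six-membered ring runs from C1 through C4, C2 and C5 and on through two methylene groups back to C1, and C8 closes two five-membered rings across it. C4 carries the methoxy group, C2 carries the trifluoromethoxy group, and C2-C4 is the double bond of that ring. C1 and C5 each hold one hydrogen. With C8 gone, C1 and C5 each lack a bond, and they stand right beside C4 and C2, the two ends of the double bond. So C4-C1 rises to a double bond, C5-C2 rises to a double bond, and C2-C4 drops to a single bond. The six-membered ring keeps all its atoms and becomes a cyclohexadiene, with the methoxy group still on C4, the trifluoromethoxy group still on C2 and the two methylene groups unchanged. C8 leaves with O3 as carbon monoxide. C8-O3 is drawn as a double bond in the ketone and as a triple bond in the small molecule, with a formal negative charge on C8 and a formal positive charge on O3. One molecule becomes two in a single step through one saddle point.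

Each number in a solvent rests on single points at the gas-phase geometries, in electronic energy at B3LYP-D3(BJ)/def2-SVP, and is set against the gas phase; the barrier is counted from the minimum at the reactant end of the path; up to 0.5 kcal/mol counts as about the same. For this step the calculation finds a barrier of 32.3 kcal/mol in the gas phase. In the conductor-like model acetonitrile raises the barrier by 1.9 kcal/mol and toluene raises it by 1.1 kcal/mol. In SMD acetonitrile raises the barrier by 2.9 kcal/mol and toluene raises it by 2.2 kcal/mol. Between the conductor-like model and SMD the barrier differs most for toluene: by 1.1 kcal/mol, SMD's being the higher. C8 is bonded to C1, C5 and O3 in the reactant and to O3 alone in carbon monoxide. By charge is meant the IAO charge. The labelled atoms are the bridgehead carbons C1 and C5, the ring carbons C2 and C4, the carbonyl carbon C8 and its oxygen O3, and at them C5-C8 and C1-C8 break, C5-C2 and C4-C1 rise to double bonds, C2-C4 drops to a single bond, and C8-O3 is drawn double in the ketone and triple in carbon monoxide. The labelled atoms bear 0.32 e less charge, whatever its sign, at the transition state than at the reactant end of the path. Take 100 steps computed alike whose labelled atoms bear over 0.10 e less charge, signs aside, at the transition state: acetonitrile in the conductor-like model lowers the barrier in 31 of them, leaves it about the same in 36 and raises it in 33; this step is among the 33 with the higher barrier; in SMD acetonitrile raises this step's barrier.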